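Exam question: for the step `C(CC[N:2](Cc1cn(nn1)[C@H]1CCCC[C@@H]1OC(=O)c1ccccc1)C)(C)C.C[CH2:8][Br:9]>>CC(C)CC[N@@+:2](C)(Cc1cn([C@H]2CCCC[C@@H]2OC(=O)c2ccccc2)nn1)[CH2:8]C.[Br-:9]`, which bonds change, what does the transition state look like, and how high does the barrier lie?

Answer. N2 is a neutral amine nitrogen with three carbon groups: a methyl group, a branched five-carbon chain, and a methylene group joined to a triazole ring. The triazole has five ring atoms. One of its nitrogens bears a cyclohexane ring, and the neighbouring carbon of that cyclohexane carries a benzoate ester. The reacting carbon, C8, is the methylene carbon of the bromoethane, with a methyl group, two hydrogens and Br9 attached.

One bond forms and one breaks: N2-C8 forms and C8-Br9 breaks. In the product, N2 carries four carbon groups and a positive formal charge, and Br9 is a bromide anion. The change drawn is an SN2 attack on an alkyl halide by a tertiary amine.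

What are the two lengths at the saddle point, and what do they stand against? The calculation yields C8-Br9 at 1.96 Å at the path's start, and N2-C8 measuring 1.52 Å at the product end. The computed saddle point shows N2-C8 measuring 2.01 Å and C8-Br9 at 2.55 Å at the saddle. What is the angle at C8 between the two atoms that change partners? The computed geometry places N2-C8-Br9 at 157° at the saddle.

How far has each bond changed at this saddle point? Here, GFN2-xTB provided the Wiberg bond orders and the charges. The calculation assigns an N2-C8 bond order of 0.35 at the saddle point and a C8-Br9 bond order of 0.51.

Which partner gives electrons, the amine or the alkyl halide? In the calculation, the substrate has given up charge at the transition state, and the bromoethane has taken up charge at the transition state.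

What is the barrier?

The origin of both energies and geometries is the neural network potential OrbMol v2. For this answer, counting starts at the isolated molecules, with gas-phase electronic energy, unless said otherwise. The step has a barrier of 21.2 kcal/mol in the calculation. One starting conformer underlies the barrier. The potential approximates ωB97M-V with def2-TZVPD.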